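`[CH:8]1=[CH:1][CH2:7][N:2]=[N:5][CH2:4]1>>[CH:8]([CH:1]=[CH2:7])=[CH2:4].[N:2]#[N:5]`

`c1coc([C:1]2=[CH:8][CH2:4][N:5]=[N:2][CH2:7]2)n1>>c1coc([C:1]([CH:8]=[CH2:4])=[CH2:7])n1.[N:2]#[N:5]`

The pair shown is made of two reactions of a single class: each time, from left to right as drawn, a retro-Diels-Alder loss of dinitrogen from a 3,6-dihydropyridazine to a diene.

The one change between the two structures is on C1: the hydrogen member carries a hydrogen there, and the oxazol-2-yl member carries an oxazol-2-yl group, a five-membered ring joined through the carbon between its oxygen and its nitrogen. On the left-hand side of each reaction stands a single six-membered ring. Its atoms are the same in both members: C1, C8, C4, N5, N2 and C7, with double bonds at C1-C8 and N5-N2. On the right-hand side of each reaction stand two molecules, a diene and dinitrogen. The C7-N2 and C4-N5 bonds are gone from the right-hand side, and C1-C8 is now a single bond. The right-hand side has new double bonds at C7-C1 and C8-C4, and N5-N2 is now a triple bond. The oxazol-2-yl group sits on C1 on both sides. On the left-hand side, C1 is a ring carbon of the double bond, directly bonded to C7, an atom of a breaking bond. On the right-hand side, C1 is an inner carbon of the diene, between C7 and C8.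

One definition serves both members: right-hand side less left-hand side, taken between the separate, relaxed molecules of the two sides; a difference of 1.0 kcal/mol or less is too close to call; above that, the lower reaction energy is the more negative or less positive one; the four reaction energies are electronic energies, computed for the gas phase; the same structures, those optimised at B3LYP-D3(BJ)/def2-SVP, are used at both levels.

The hydrogen member's reaction energy at B3LYP/def2-SVP amounts to -36.3 kcal/mol, the oxazol-2-yl member's to -32.1 kcal/mol: a difference of 4.2 kcal/mol, and the hydrogen member lies lower.

Taken at B3LYP-D3(BJ)/def2-SVP, the reaction energy is -32.3 kcal/mol in the hydrogen member's case and -28.6 kcal/mol in the oxazol-2-yl member's, so that the hydrogen member lies 3.7 kcal/mol lower.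

The difference, the oxazol-2-yl member's reaction energy less the hydrogen member's, is itself a reaction energy: that of a formal exchange, the oxazol-2-yl member's reaction run forwards and the hydrogen member's run backwards.

The step from B3LYP/def2-SVP to B3LYP-D3(BJ)/def2-SVP changes the reaction energy of the hydrogen member by +4.0 kcal/mol and that of the oxazol-2-yl member by +3.5 kcal/mol: the difference goes from +4.2 kcal/mol to +3.7 kcal/mol, a change of 0.5 kcal/mol.

In this class, where 315 pairs of 253 reactions are counted, a pair's difference changes by a median of 0.4 kcal/mol, against 4.3 kcal/mol for a reaction energy alone, both as sizes; in eight pairs out of ten the change is 0.9 kcal/mol or less; 237 pairs can be ranked at B3LYP/def2-SVP, and at B3LYP-D3(BJ)/def2-SVP the ranking is unchanged in 217, reversed in none and lost, as too close, in 20; this pair is one of the pairs counted for the class.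

On a further pair from this class, the difference at B3LYP/def2-SVP is kept as the estimate at B3LYP-D3(BJ)/def2-SVP, with 0.9 kcal/mol either way covering eight cases out of ten; of the 237 ranked pairs the ranking survives in 217; a difference changes by 0.4 kcal/mol in the median, a reaction energy on its own shifts by 4.3 kcal/mol: at least twice as much; what is measured is the change of level, not the error of either level.

For this pair the rule is off by 0.5 kcal/mol, a miss within the 0.9 kcal/mol that covers eight pairs in ten; the hydrogen member stays the lower member, at B3LYP/def2-SVP and at B3LYP-D3(BJ)/def2-SVP.

How often such an estimate holds was counted on some computed cases of the class; for further cases it may hold less often.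

The reaction energies are better taken from ωB97M-V/def2-TZVP, which on the same geometries gives -37.0 kcal/mol for the hydrogen member and -33.6 kcal/mol for the oxazol-2-yl member.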